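`C[C:8]1(O)C[C:7]1(N)[OH:2].[NH:4]=[CH2:1]`

An amino group and a hydroxyl group, O2-H2, sit on C7 of the cyclopropane in `C[C:8]1(O)C[C:7]1(N)[OH:2].[NH:4]=[CH2:1]>>C[C:8](O)(C[C:7](N)=[O:2])[CH2:1][NH2:4]`, and a methyl group and a second hydroxyl group sit on the neighbouring ring carbon C8. The third ring atom is an unsubstituted methylene carbon bonded to both C7 and C8, and neither C7 nor C8 bears a hydrogen. The second molecule is methanimine, with the carbon-nitrogen double bond C1-N4: C1 is a methylene end, and N4 bears one hydrogen. Both molecules are neutral as drawn, with no formal charge on any atom. The steps of its class are taken from two public data sets and computed anew: those in which the same pattern of bonds between the same elements forms, breaks and changes in order. In the three-membered ring, the edge that is cut is the one between the two substituted carbons: C8-C7 breaks and the ring opens, while both edges to the methylene carbon remain. The imine carbon becomes attached to the ring carbon bearing the methyl group, as C8-C1 forms and C1-N4 drops to a single bond. The hydroxyl hydrogen on C7 is handed over to the imine nitrogen: O2-H2 breaks, N4-H2 forms, and C7-O2 rises to a double bond. The methyl group, the hydroxyl group on C8 and the amino group on C7 stay on their carbons. At the transition state, the reacting atoms C8, C1, N4, H2, O2 and C7 form a ring of six atoms. The product `C[C:8](O)([CH2:1][NH2:4])C[C:7](N)=[O:2]` is an open chain with a primary amide at C7 and a new aminomethyl arm, made of C1 and N4, on the tertiary alcohol carbon C8. On geometries from B3LYP-D3(BJ)/def2-SVP throughout: electronic energies in the gas phase, with barriers from the separated molecules. The barrier of this step: 20.1 kcal/mol at B3LYP/def2-SVP; 13.5 kcal/mol at B3LYP-D3(BJ)/def2-SVP; the move, -6.6 kcal/mol. Over 130 steps of the class, computed alike, that change has a median of -6.7 kcal/mol; its middle eight tenths run from -8.1 kcal/mol to -5.5 kcal/mol: this step lies inside that span. Add the class's median to a barrier at B3LYP/def2-SVP: in eight of ten or more of these steps the sum lay within 1.4 kcal/mol of the barrier at B3LYP-D3(BJ)/def2-SVP; on a next step of the class allow for as much. For this step too the sum came within the allowance: 13.4 kcal/mol, 0.1 kcal/mol from its barrier at B3LYP-D3(BJ)/def2-SVP; taken as it is, the barrier at B3LYP/def2-SVP misses that at B3LYP-D3(BJ)/def2-SVP by 6.6 kcal/mol; this step is itself among the 130 steps counted.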